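The forecaster reasoned from `C[c:7]1[n:4][n:1][cH:6][n:11][n:9]1.CCO[C:3]#[CH:10]>>CCO[C:3]1=[CH:10][C@:7]2(C)[N:4]=[N:1][C@H:6]1[N:11]=[N:9]2` that the four ring nitrogens pull electron density out of the ring, so that ring should react best with an electron-rich molecule. As drawn, from left to right, this step is a Diels-Alder reaction of an azine with an alkyne. Partner A is `C[c:7]1[n:4][n:1][cH:6][n:11][n:9]1`, which bears N1, N4, C6, C7, N9 and N11, and partner B is `[CH:10]#[C:3]OCC`, which bears C3 and C10.

What can be read off the drawing? C7 carries the methyl group and C6 a hydrogen, while C3 carries the ethoxy group and C10 a hydrogen. Two bonds form, C7-C10 and C6-C3. N4-N1 and N9-N11 rise to double bonds, and C7-N4, C7-N9, N1-C6 and N11-C6 drop to single bonds. C10-C3 is drawn triple in partner B and double in the product. Three things have to be settled beyond the drawing: how long the two forming bonds are at the saddle, how high the barrier is, and where along the path the saddle lies.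

Start with the lengths. The ethoxy group on partner B should supply the electron richness that the ring wants. The forecaster reasoned that the oxygen lone pair pushes electron density onto C10, so C10 should be the nucleophilic end. It reasoned that C3 would be the end able to bear positive charge with help from the oxygen. The forecaster judged that the methyl group on C7 would ordinarily disfavor attack there. It still expected C7-C10 to be clearly shorter than C6-C3 at the saddle, with both bonds long.

What of the barrier? The forecaster reasoned that this pairing of partners would narrow the frontier-orbital gap, and it expected that to keep the barrier down. It expected two penalties as well: alkynes should be somewhat more reluctant than alkenes, and the methyl group on C7 should cost a little.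

Where should the saddle lie? The forecaster expected it early because the forming bonds should be long and the ring should have lost little delocalization. It reasoned that forming two new carbon-carbon bonds would release a large amount of energy, and that the saddle would be reached before much structural change.

Does a saddle exist on this path at all? The calculation locates one with a single imaginary frequency of 489i cm-1, and the path runs in one stage. How long is the bond to the methyl-bearing carbon there? The optimised structure has C7-C10 at 2.06 Å at the transition state. The forecast of 2.15 Å for C7-C10 proved 0.09 Å too long, which counts as a hit. The other new bond appears in that structure as C6-C3 at 2.34 Å. The forecast of 2.55 Å for C6-C3 proved 0.21 Å too long. How short do the two end up? The path closes on C7-C10 at 1.50 Å at the product end of the path and C6-C3 at 1.49 Å. What moves in the imaginary mode? Of the stretching of the two forming bonds in the imaginary mode, C7-C10 makes up 59%.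

Energies need a convention before they mean anything: unless something else is named, an energy here is an enthalpy at ωB97M-V/def2-TZVP on geometries from B3LYP-D3(BJ)/def2-SVP in the gas phase and a barrier is counted from the complex of the two partners. What does it cost to bend each partner into its saddle shape? The electronic distortion energy of partner B at B3LYP-D3(BJ)/def2-SVP in the gas phase, 11.7 kcal/mol, is smaller than that of partner A, 20.3 kcal/mol. Against that cost stands an electronic interaction energy of -19.2 kcal/mol between the two distorted partners at the transition state at B3LYP-D3(BJ)/def2-SVP in the gas phase. Which frontier levels face each other? The calculation has the HOMO of partner B at -6.5 eV at B3LYP-D3(BJ)/def2-SVP and the LUMO of partner A at -3.0 eV at B3LYP-D3(BJ)/def2-SVP. The gap from the HOMO of partner B to the LUMO of partner A at B3LYP-D3(BJ)/def2-SVP, 3.5 eV, is smaller than the gap from the HOMO of partner A to the LUMO of partner B at B3LYP-D3(BJ)/def2-SVP, 7.9 eV.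

What does the whole step deliver? Its balance is a -40.3 kcal/mol reaction energy at ωB97M-V/def2-TZVP//B3LYP-D3(BJ)/def2-SVP in the gas phase, in enthalpy, between the minima at the two ends of the path. And how high is the climb? One figure to note is a barrier of 12.7 kcal/mol at B3LYP-D3(BJ)/def2-SVP in the gas phase, in electronic energy, above the separated molecules. The figure that speaks to the question asked is a barrier of 23.2 kcal/mol at ωB97M-V/def2-TZVP//B3LYP-D3(BJ)/def2-SVP in the gas phase, in enthalpy, above the complex of the two partners. The blind forecast of 17.0 kcal/mol for the barrier in enthalpy above the complex of the two partners at ωB97M-V/def2-TZVP//B3LYP-D3(BJ)/def2-SVP in the gas phase proved 6.2 kcal/mol too low.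

One question remains, and for it bond orders are Wiberg bond orders in the IAO basis, at B3LYP-D3(BJ)/def2-SVP. The forming bonds stand at a bond order of 0.40 for C7-C10 at the transition state and a bond order of 0.22 for C6-C3. What has happened to the bonds already present? At C7 the ring bonds carry a bond order of 1.20 for C7-N9 and a bond order of 1.20 for C7-N4. At C6 the saddle has a bond order of 1.30 for N11-C6 and a bond order of 1.29 for N1-C6. The two nitrogen pairs show a bond order of 1.58 for N9-N11 and a bond order of 1.57 for N4-N1, and the link between the partner B carbons shows a bond order of 2.34 for C10-C3. Measured against the whole change, C7-C10 has made 39% of its change in bond order, and C6-C3 has made 22% of its change in bond order. The two forming bonds have made 30% of their change in bond order on average. The balance between them is given by a synchronicity of 0.72 at the transition state. The blind forecast that the transition state would be early holds: the transition state is early.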